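What can be read off the drawings before any calculation? The aldehyde `C[Si](C)(C)OC[CH:6]=[O:9]` meets one of two ketenes: `O=[C:1]=[CH:2]F` in the fluoro member, `C[CH:2]=[C:1]=O` in the methyl member. In both, C2-C6 and C1-O9 form. C2-C1 drops to a single bond and C6-O9 drops to a single bond. The product `C[Si](C)(C)OC[C@@H:6]1[O:9][C:1](=O)[C@@H:2]1F` carries a ring of four atoms, and so does `C[C@@H:2]1[C:1](=O)[O:9][C@@H:6]1CO[Si](C)(C)C`. The one thing changed is the group on C2: it stands on an atom that gains a bond, and C1 beside it gains the other.

What should that one group do? The forecaster reasoned that the barrier would hang mainly on how electron-poor C1 was. It reasoned that fluoro would withdraw density through its short bond to C2 and would pull down the empty orbital on C1. The forecaster expected methyl to push density in and raise that orbital. It thought that methyl would also take up more room near the forming ring. The forecaster concluded that both effects would point the same way and that the fluoro member would have the lower barrier.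

Unless something else is named, an energy here is an electronic energy at ωB97M-V/def2-TZVP on geometries from B3LYP-D3(BJ)/def2-SVP in the gas phase, and a barrier is counted from the separated molecules. On the order of the two members: the blind forecast that the fluoro member would have the lower barrier holds: the barrier in electronic energy above the separated molecules at ωB97M-V/def2-TZVP//B3LYP-D3(BJ)/def2-SVP in the gas phase for the fluoro member, 10.1 kcal/mol, is lower than that for the methyl member, 22.2 kcal/mol. In the calculation, the barrier in electronic energy above the separated molecules at ωB97M-V/def2-TZVP//B3LYP-D3(BJ)/def2-SVP in the gas phase of the methyl member lies 12.1 kcal/mol above that of the fluoro member. The blind forecast of 4.0 kcal/mol for the gap by which the fluoro member would lie below the other, both barriers taken in electronic energy above the separated molecules at ωB97M-V/def2-TZVP//B3LYP-D3(BJ)/def2-SVP in the gas phase, came out 8.1 kcal/mol too small.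

Is the difference there already in the method that supplied the geometries? The barrier in electronic energy above the separated molecules at B3LYP-D3(BJ)/def2-SVP in the gas phase for the methyl member, 17.4 kcal/mol, is higher than that for the fluoro member, 4.7 kcal/mol.

That leaves the transition states to examine. By bond order is meant the Wiberg bond order in the IAO basis, by charge the IAO charge, at B3LYP-D3(BJ)/def2-SVP. The group stands on C2. What charge does that atom carry in each member? The charge on C2 at the transition state of the fluoro member, -0.04 e, is more positive than that at the transition state of the methyl member, -0.28 e. And C1, the neighbour where the other new bond forms? The calculation puts 0.42 e on C1 at the transition state of the fluoro member beside 0.44 e on C1 at the transition state of the methyl member. What of the aldehyde end of the step, and of how evenly the bonds change? The two members are about the same in the charge on C6, the charge on O9 and the synchronicity, all at the transition state.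

Where does each step end, once the ring has closed? The reaction energy in electronic energy between the separate, relaxed molecules of the two sides at ωB97M-V/def2-TZVP//B3LYP-D3(BJ)/def2-SVP in the gas phase for the methyl member, -37.1 kcal/mol, is higher than that for the fluoro member, -46.4 kcal/mol.

One question remains: how far have C2-C6 and C1-O9 come at the transition state? The transition state is early in both members. The mean share of their change in bond order that the two forming bonds have made at the transition state of the fluoro member, 29%, is smaller than that at the transition state of the methyl member, 39%. Does the share of bond change at the transition state go along with the barrier here? In this pair the lower barrier in electronic energy above the separated molecules at ωB97M-V/def2-TZVP//B3LYP-D3(BJ)/def2-SVP in the gas phase goes with the smaller mean share of their change in bond order that the two forming bonds have made at the transition state.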